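A: Start at the reactant end of the path, with the whole step in front of us: `Fc1ccc(-c2cc[c:8]([N+:4]#[C-:7])cc2)cc1>>Fc1ccc(-c2cc[c:8]([C:7]#[N:4])cc2)cc1`.

B: Read it for me, atom by atom.

A: On the left stand two benzene rings joined by a single bond. One ring carries fluorine, and on the other ring the position opposite the ring junction is C8. C8 is bonded to N4, N4 is triple-bonded to the terminal atom C7, and the drawing puts a formal plus charge on N4 and a formal minus charge on C7.

B: And on the right?

A: The same two rings and the same fluorine. C8 now holds C7, and N4 is the terminal atom. C7 and N4 are triple-bonded on this side too, and both formal charges are gone.

B: Which bonds change, then?

A: Two bonds change: C8-C7 forms and C8-N4 breaks. N4 and C7 stay joined on both sides of the arrow.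

A: The step drawn here, read from left to right, is a rearrangement of an isocyanide to a nitrile.

B: What is open, then?

A: Is there an intermediate between the two ends? Do the two bonds change together or one after the other? Where does the transition state lie, and how high is the barrier?

B: What do we count in?

A: What follows is electronic energy at B3LYP-D3(BJ)/def2-SVP in the gas phase wherever nothing else is named, with each barrier counted from the minimum at the reactant end of the path. Also, the bond orders are of Wiberg's kind, in the IAO basis.

B: Then to the path. What is there to see at C8 on the way up?

A: Look at the two distances from C8, to C7 and to N4. At 23% of the stretch of the path in which the bonds change the electronic energy at B3LYP-D3(BJ)/def2-SVP in the gas phase is 30.7 kcal/mol above the minimum at the reactant end of the path, with C8-C7 at 2.05 Å (bond order 0.18), C8-N4 at 1.48 Å (0.87).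

B: Is there an intermediate anywhere between the two ends?

A: The path runs in one stage.

B: Do the two bonds change together or one after the other?

A: C8-C7 is half changed at 53% of the stretch of the path in which the bonds change, and C8-N4 is half changed at 57% of that stretch.

B: And where does the transition state lie?

A: The transition state lies at 63% of that stretch. Judged by how far the bond changes have come, the transition state is late.

B: How high is it?

A: The calculation gives a barrier in electronic energy above the minimum at the reactant end of the path at B3LYP-D3(BJ)/def2-SVP in the gas phase that comes to 41.9 kcal/mol. Beside it stands a barrier in electronic energy above the minimum at the reactant end of the path at ωB97M-V/def2-TZVP//B3LYP-D3(BJ)/def2-SVP in the gas phase that comes to 37.1 kcal/mol.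

B: Where do C7 and N4 stand around C8 toward the close of that stretch?

A: At 97% of the stretch of the path in which the bonds change the electronic energy at B3LYP-D3(BJ)/def2-SVP in the gas phase is 22.9 kcal/mol above the minimum at the reactant end of the path, with C8-C7 at 1.49 Å (bond order 0.99), C8-N4 at 2.20 Å (0.06). At 97% of that stretch the path is not yet at its end: the energy there lies 42.3 kcal/mol above the minimum at the product end of the path. The step has a reaction energy in electronic energy between the minima at the two ends of the path at B3LYP-D3(BJ)/def2-SVP in the gas phase that comes to -19.4 kcal/mol.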